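A: Start from the lactone `O=[C:5]1[O:6][CH2:2][C@H:8]1c1ccncc1`. Its ring has four atoms: C5, O6, C2 and C8. C5 is the carbonyl carbon, with an exocyclic oxygen on it, and it is bonded to the ring oxygen O6 and to C8.

B: And the groups on the other two ring atoms?

A: C8 carries one hydrogen and a six-membered nitrogen ring, joined through the carbon opposite the ring nitrogen. C2 is a methylene, bonded to O6 and to C8.

B: So the nitrogen ring stands on C8, next to the carbonyl carbon, and C2 bears two hydrogens and no group of its own. What does the lactone give?

A: The reaction as drawn is `O=[C:5]1[O:6][CH2:2][C@H:8]1c1ccncc1>>O=[C:5]=[O:6].c1cc([CH:8]=[CH2:2])ccn1`. One molecule becomes two. C5 leaves with O6 and the exocyclic oxygen as carbon dioxide, `O=C=O`. C8 and C2 stay joined and keep the nitrogen ring, as the alkene `C=Cc1ccncc1`.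

B: Take it bond by bond. Which ring bonds go?

A: C8-C5 breaks. C2-O6 breaks. These two bonds share no atom.

B: And the other two ring bonds?

A: They stay, and each one changes. C8-C2 rises to a double bond, which is the vinyl group of the alkene. O6-C5 rises to a double bond, and C5 then has two double bonds to oxygen.

B: Does the exocyclic oxygen do anything?

A: It keeps its double bond to C5 as drawn and becomes one of the two oxygens of carbon dioxide. All four ring bonds change, and every one of them is already present in the lactone as drawn.

B: What about the stereocentre and the nitrogen ring?

A: C8 is a stereocentre in the lactone as drawn. In the alkene it bears one hydrogen, C2 and the nitrogen ring, and the stereocentre is gone. The nitrogen ring keeps all its bonds as drawn, and no atom on either side bears a formal charge.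

B: How high is the saddle point between these structures?

A: Each number in a solvent rests on single points at the gas-phase geometries, in electronic energy at B3LYP-D3(BJ)/def2-SVP, and is set against the gas phase; the barrier is counted from the minimum at the reactant end of the path; up to 0.5 kcal/mol counts as about the same. The calculation gives this step a barrier of 37.9 kcal/mol in the gas phase.

B: Acetonitrile lowers the barrier by 0.6 kcal/mol in the conductor-like model and lowers it by 0.5 kcal/mol in SMD: the second counts as about the same as in the gas phase.

A: Toluene lowers the barrier by 0.3 kcal/mol in the conductor-like model and leaves it unchanged to the tenth of a kcal/mol in SMD: both count as about the same as in the gas phase.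

B: In the conductor-like model the barrier comes out about the same in acetonitrile and in toluene: 0.3 kcal/mol apart.

A: Charges are IAO charges. The labelled atoms are the methylene carbon C2, the carbonyl carbon C5, the ring oxygen O6 and the methine carbon C8, and at them C8-C5 breaks, C2-O6 breaks, C8-C2 rises to a double bond and O6-C5 rises to a double bond.

B: At the transition state the labelled atoms bear 0.24 e more charge, signs aside, than at the reactant end of the path.

A: Of every 100 steps computed alike whose labelled atoms bear over 0.10 e more charge, signs aside, at the transition state, acetonitrile in the conductor-like model lowers the barrier in 62, leaves it about the same in 21 and raises it in 17: this step is one of the 62 with the lower barrier; in SMD acetonitrile leaves this step's barrier about the same.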